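Two bonds have to be made in `N#CC[N:1]=[N+:2]=[N-:6].CC(C)OC[C:8]#[CH:5]>>CC(C)OC[c:8]1[n:1](CC#N)[n:2][n:6][cH:5]1`: N1-C8 and N6-C5. No bond is drawn as breaking outright; the azide chain N1, N2, N6 and the alkyne carbons C8 and C5 simply end up in one ring. Read the structures atom by atom. N1 carries the cyanomethyl group, C8 carries the isopropoxymethyl group and C5 keeps its hydrogen. N6 bonds to C5, so the product holds a ring of five atoms, with N1 and C8 as neighbours. N2 carries a formal positive charge and N6 a formal negative one, and the product as drawn has neither.

As drawn, from left to right, this step is a 1,3-dipolar cycloaddition of an azide to an alkyne.

What has to be known about this step? How high is its barrier? From what starting point is that height measured? How much of the number depends on the method applied to fixed structures? And where does the path end?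

Any height needs a convention before it means anything. Unless something else is named, an energy here is an electronic energy at ωB97M-V/def2-TZVP on geometries from B3LYP-D3(BJ)/def2-SVP in the gas phase and a barrier is counted from the separated molecules. The climb to the saddle point comes out as a barrier of 14.3 kcal/mol at ωB97M-V/def2-TZVP//B3LYP-D3(BJ)/def2-SVP in the gas phase, in electronic energy, above the separated molecules.

A sceptic asks next what stands at the reactant end of the path. There the two partners form a complex, a minimum of its own. Counted from that complex, the calculation finds a barrier of 21.2 kcal/mol at ωB97M-V/def2-TZVP//B3LYP-D3(BJ)/def2-SVP in the gas phase, in electronic energy, above the complex of the two partners. How far apart do the two starting points lie on the method that made the geometries? Counted from the complex of the two partners the barrier in electronic energy at B3LYP-D3(BJ)/def2-SVP in the gas phase is 10.0 kcal/mol higher than counted from the separated molecules. The depth of the complex is no sharp number here: in a double-zeta basis close partners borrow each other's basis functions, and that lowers both the complex and the transition state by a few kcal/mol against the separated molecules.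

Now the method itself. The saddle point and the minima on both sides stay fixed, and only the energy evaluation changes. What does each choice give for the barrier above the separated molecules? Level after level on the same structures (the saddle point and the minima on both sides, from B3LYP-D3(BJ)/def2-SVP), the barrier in electronic energy above the separated molecules in the gas phase reads 7.0 kcal/mol at B3LYP-D3(BJ)/def2-SVP, 12.6 kcal/mol at B3LYP-D3(BJ)/def2-TZVP, 12.2 kcal/mol at PBE0-D3(BJ)/def2-TZVP, 11.2 kcal/mol at ωB97X-D/def2-SVP and 14.3 kcal/mol at ωB97M-V/def2-TZVP.

What is each shift against the method that made the geometries? Start with the same functional and a new basis set. Set against B3LYP-D3(BJ)/def2-SVP, B3LYP-D3(BJ)/def2-TZVP//B3LYP-D3(BJ)/def2-SVP raises the barrier, counted from the separated molecules, by 5.6 kcal/mol; both barriers are in electronic energy in the gas phase. Next comes a change of functional on that same basis set. Set against B3LYP-D3(BJ)/def2-SVP, PBE0-D3(BJ)/def2-TZVP//B3LYP-D3(BJ)/def2-SVP raises the barrier, counted from the separated molecules, by 5.2 kcal/mol; both barriers are in electronic energy in the gas phase. Then comes a change of functional on the original basis set. Set against B3LYP-D3(BJ)/def2-SVP, ωB97X-D/def2-SVP//B3LYP-D3(BJ)/def2-SVP raises the barrier, counted from the separated molecules, by 4.2 kcal/mol; both barriers are in electronic energy in the gas phase.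

What remains is where the step leads. The calculation finds a -69.1 kcal/mol reaction energy at B3LYP-D3(BJ)/def2-SVP in the gas phase, in electronic energy, between the minima at the two ends of the path. The step ends with a -70.2 kcal/mol reaction energy at ωB97M-V/def2-TZVP//B3LYP-D3(BJ)/def2-SVP in the gas phase, in electronic energy, between the minima at the two ends of the path.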